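How high is the barrier for `[OH:8][CH:5]1C[CH2:7]1` and `[NH:3]=[C:6]=O` going to `NC(=O)CCC=O`, and how far does that number differ from one level of theory to the next?

Let us begin at the saddle point, where the reacting atoms form a ring of six: C7, C6, N3, H8, O8 and C5. Walk around that ring and you can read each change off the drawn structures. C7-C6 is a new bond, and so is N3-H8. C7-C5 breaks, and with it the three-membered carbon ring of the alcohol opens. O8-H8 breaks as well, which hands H8 over to N3. C5-O8 rises to a double bond, and C6-N3 drops to a single bond. So two bonds form and two break, all in this one step.

Now to your question. The saddle point and the minima on both sides were optimised at B3LYP-D3(BJ)/def2-SVP. Every other level we meet today is a single point on those geometries: the atoms stay where they are, and only the energy is worked out anew. The level is B3LYP-D3(BJ)/def2-SVP in the gas phase and the energies are given in electronic energy, unless something else is named; a barrier is counted from the separated molecules.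

So what is the height at the geometry's own level? The calculation finds a 36.5 kcal/mol barrier in electronic energy above the separated molecules at B3LYP-D3(BJ)/def2-SVP in the gas phase.

What happens when the dispersion term is taken away? Next comes a 41.5 kcal/mol barrier in electronic energy above the separated molecules at B3LYP/def2-SVP//B3LYP-D3(BJ)/def2-SVP in the gas phase. Here is the size of that term's effect: at B3LYP-D3(BJ)/def2-SVP, in electronic energy, the D3(BJ) dispersion term lowers the barrier, counted from the separated molecules, by 4.9 kcal/mol.

Two single points remain, and each changes both the method and the basis set in one move. Take M06-2X/def2-TZVP now. What barrier does it give? For this saddle point the answer is a 43.6 kcal/mol barrier in electronic energy above the separated molecules at M06-2X/def2-TZVP//B3LYP-D3(BJ)/def2-SVP in the gas phase. And how far does that stand from where we started? In electronic energy in the gas phase, the change from B3LYP-D3(BJ)/def2-SVP to M06-2X/def2-TZVP//B3LYP-D3(BJ)/def2-SVP raises the barrier, counted from the separated molecules, by 7.1 kcal/mol.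

That leaves the last single point, and we ask it the same two questions. This one yields a 43.0 kcal/mol barrier in electronic energy above the separated molecules at ωB97M-V/def2-TZVP//B3LYP-D3(BJ)/def2-SVP in the gas phase. What is the shift this time? In electronic energy in the gas phase, the change from B3LYP-D3(BJ)/def2-SVP to ωB97M-V/def2-TZVP//B3LYP-D3(BJ)/def2-SVP raises the barrier, counted from the separated molecules, by 6.5 kcal/mol.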